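Start with what you can read off the drawing: `COC(=O)[CH-:4][N+:3](=O)[O-].CC/[CH:8]=[CH:6]/[N+:9](=O)[O-]>>CC[C@@H:8]([C@@H:4](C(=O)OC)[N+:3](=O)[O-])[CH:6]=[N+:9]([O-])[O-]`. On the left, C4 carries the formal negative charge, an ester group and the nitro group at N3. Its partner has an ethyl group on C8, C8 is double-bonded to C6, and C6 bears the nitro group at N9. What has to change? C4 and C8 are joined on the right, so C4-C8 forms as a new bond. C8-C6 drops to a single bond, C6-N9 rises to a double bond, and the N=O bond at N9 drops to a single bond.

As drawn, from left to right, this step is a conjugate addition to a nitroalkene.

What would you expect from the structures alone? The forecaster reasoned that the two groups on C4 would spread the charge and leave a rather unreactive anion. It expected the ethyl group on C8 to stand in the way as well. The forecaster thought the barrier would lie above that of a simple anion meeting an open acceptor. It expected the continuum to ease the spread-out charge at the saddle point and hold the barrier down, but that premise is mistaken: a polar medium favours the more compact charge of the separate anion, and so tends to raise such a barrier. For the reaction energy, the forecaster reasoned that the charge would pass from a carbon with two such groups to a unit with one, at a cost. It expected a sigma bond gained for a pi bond lost to pay, but it thought the loss of the doubly stabilised anion would eat into that gain. The step should end only slightly below its start.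

How high is the barrier, then? Take the convention: unless something else is named, an energy here is an electronic energy at ωB97M-V/def2-TZVP on geometries from B3LYP-D3(BJ)/ma-def2-SVP (with p functions on hydrogen) in a conductor-like polarizable continuum model of dimethyl sulfoxide, and a barrier is counted from the separated molecules; the geometries were optimised in that medium too. On that footing the step has a barrier of 6.3 kcal/mol in electronic energy above the separated molecules at ωB97M-V/def2-TZVP//B3LYP-D3(BJ)/ma-def2-SVP (with p functions on hydrogen) in a conductor-like polarizable continuum model of dimethyl sulfoxide. The blind forecast of 12.0 kcal/mol for the barrier in electronic energy above the separated molecules at ωB97M-V/def2-TZVP//B3LYP-D3(BJ)/ma-def2-SVP (with p functions on hydrogen) in a conductor-like polarizable continuum model of dimethyl sulfoxide lies 5.7 kcal/mol over the calculated value.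

But which energy do you mean? Climb the ladder one rung at a time. Add zero-point vibration and you reach a barrier of 7.6 kcal/mol in electronic energy with zero-point energy above the separated molecules at ωB97M-V/def2-TZVP//B3LYP-D3(BJ)/ma-def2-SVP (with p functions on hydrogen) in a conductor-like polarizable continuum model of dimethyl sulfoxide. The next rung holds a barrier of 7.3 kcal/mol in enthalpy above the separated molecules at ωB97M-V/def2-TZVP//B3LYP-D3(BJ)/ma-def2-SVP (with p functions on hydrogen) in a conductor-like polarizable continuum model of dimethyl sulfoxide. The rung with entropy carries a barrier of 20.6 kcal/mol in free energy (harmonic, 1 atm) above the separated molecules at ωB97M-V/def2-TZVP//B3LYP-D3(BJ)/ma-def2-SVP (with p functions on hydrogen) in a conductor-like polarizable continuum model of dimethyl sulfoxide.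

What does the treatment of low modes after Grimme do? It gives each vibration an entropy between that of a harmonic oscillator and that of a free rotor, the softer the vibration the closer to the rotor. That treatment comes out as a barrier of 21.5 kcal/mol in free energy (low modes after Grimme, 1 atm) above the separated molecules at ωB97M-V/def2-TZVP//B3LYP-D3(BJ)/ma-def2-SVP (with p functions on hydrogen) in a conductor-like polarizable continuum model of dimethyl sulfoxide. Now take the other standard state. The harmonic treatment carries a barrier of 18.7 kcal/mol in free energy (harmonic, 1 M) above the separated molecules at ωB97M-V/def2-TZVP//B3LYP-D3(BJ)/ma-def2-SVP (with p functions on hydrogen) in a conductor-like polarizable continuum model of dimethyl sulfoxide. Grimme's treatment carries a barrier of 19.6 kcal/mol in free energy (low modes after Grimme, 1 M) above the separated molecules at ωB97M-V/def2-TZVP//B3LYP-D3(BJ)/ma-def2-SVP (with p functions on hydrogen) in a conductor-like polarizable continuum model of dimethyl sulfoxide.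

From where do you count? So far you have counted from the separated molecules. The two partners also form a complex, the minimum at the reactant end of the path. Counted from it, the calculation has a barrier of 10.3 kcal/mol in electronic energy above the complex of the two partners at ωB97M-V/def2-TZVP//B3LYP-D3(BJ)/ma-def2-SVP (with p functions on hydrogen) in a conductor-like polarizable continuum model of dimethyl sulfoxide. Grimme's treatment, on that same zero, comes out as a barrier of 11.9 kcal/mol in free energy (low modes after Grimme, 1 atm) above the complex of the two partners at ωB97M-V/def2-TZVP//B3LYP-D3(BJ)/ma-def2-SVP (with p functions on hydrogen) in a conductor-like polarizable continuum model of dimethyl sulfoxide.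

How far apart do the two zeros lie? Counted from the complex of the two partners the barrier in electronic energy at B3LYP-D3(BJ)/ma-def2-SVP (with p functions on hydrogen) in a conductor-like polarizable continuum model of dimethyl sulfoxide is 3.9 kcal/mol higher than counted from the separated molecules. One caution: in a basis of this size each partner borrows the other's basis functions once the two are close, which lowers the complex and the transition state by a few kcal/mol against the separated molecules (basis-set superposition).

Where does the step lead? The path ends at a reaction energy of -10.2 kcal/mol in electronic energy between the minima at the two ends of the path at ωB97M-V/def2-TZVP//B3LYP-D3(BJ)/ma-def2-SVP (with p functions on hydrogen) in a conductor-like polarizable continuum model of dimethyl sulfoxide. The geometry level shows a reaction energy of -6.4 kcal/mol in electronic energy between the minima at the two ends of the path at B3LYP-D3(BJ)/ma-def2-SVP (with p functions on hydrogen) in a conductor-like polarizable continuum model of dimethyl sulfoxide. The step also has a reaction energy of -14.1 kcal/mol in electronic energy between the separate, relaxed molecules of the two sides at ωB97M-V/def2-TZVP//B3LYP-D3(BJ)/ma-def2-SVP (with p functions on hydrogen) in a conductor-like polarizable continuum model of dimethyl sulfoxide. The blind forecast of -3.0 kcal/mol for the reaction energy in electronic energy between the separate, relaxed molecules of the two sides at ωB97M-V/def2-TZVP//B3LYP-D3(BJ)/ma-def2-SVP (with p functions on hydrogen) in a conductor-like polarizable continuum model of dimethyl sulfoxide lies 11.1 kcal/mol over the calculated value.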